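Bonds to make and break in `C[N-:1][N+:2]#[C:4]C(F)(F)F.CCC[CH:3]=[CH2:9]>>CCC[C@H:3]1[N:1](C)[N:2]=[C:4](C(F)(F)F)[CH2:9]1`: C4-C9 forms, N1-C3 forms, C9-C3 drops to a single bond, and C4-N2 is triple as drawn on the left and double as drawn on the right. The step drawn here, read from left to right, is a 1,3-dipolar cycloaddition of a nitrile imine to an alkene.

Note to self: go through the molecules one at a time. The nitrile imine is `C[N-][N+]#CC(F)(F)F`, and with labels it reads `C[N-:1][N+:2]#[C:4]C(F)(F)F`. Its reacting chain runs N1, N2, C4. N1 carries a methyl group and the formal negative charge. N2 carries the formal positive charge and has no substituent, just its two neighbours in the chain. C4 carries a trifluoromethyl group. The alkene is `[CH2:9]=[CH:3]CCC`, with the double bond between C3 and C9. C3 has one hydrogen and a propyl chain. C9 is the methylene end, with two hydrogens and no other group.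

Now the connections. The ends of the chain, N1 and C4, are the atoms that take up new bonds, and N2 takes up none. The methylene end C9 bonds to C4, the carbon with the trifluoromethyl group. C3, the carbon with the propyl chain, bonds to N1, the nitrogen with the methyl group. No hydrogen moves anywhere in this step, and every pair of atoms bonded on the left stays bonded on the right, so two new bonds form and none breaks.

The product is `CCC[C@@H:3]1[CH2:9][C:4](C(F)(F)F)=[N:2][N:1]1C`. Reading around its ring: N1, N2, C4, C9, C3, and back to N1. The formal charges are gone. N1 now has three single bonds, to the methyl carbon, to N2 and to C3. N2 has its single bond to N1 and its double bond to C4. N1-N2 is drawn single on both sides. C3 is the one stereocentre in the product, and it is drawn with a definite configuration. The propyl chain on C3 stands next to the methyl group on N1 across the new bond, and the trifluoromethyl group stays on C4, next to the methylene carbon C9.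

At the saddle point the reacting atoms N1, N2, C4, C9 and C3 form a ring of five atoms.

Counted from the complex of the two partners, the energies are electronic, at B3LYP-D3(BJ)/def2-SVP in the gas phase; how far a bond has come is measured by the share made of its change in Wiberg bond order from end to end of the path. 6.5 kcal/mol is the barrier, -65.7 kcal/mol the reaction energy. At the saddle point C4-C9 measures 2.33 Å (bond order 0.23) and N1-C3 measures 2.57 Å (bond order 0.16). At the saddle point the two forming bonds have come 20% of their way on the mean; its class, 273 steps computed alike, has a median of 23%, with eight of ten from 19% to 26%: this step lies at the lower edge of that span, within a point of its end. Up to a reaction energy of -56.0 kcal/mol, their median, these steps make up the more downhill half, with saddle points at a median of 22%; the other half at 25%: in this class the bonds have come less far at the saddle points of the more downhill steps; this step is of the more downhill half. Its class beside two others computed alike, in the order of their median reaction energies; each gives that median and the median of how far the bonds have come at the saddle points: this step's own class, 273 steps: -56.0 kcal/mol, 23%; 165 steps of the kind a hetero-Diels-Alder reaction of a heterodiene with an alkene: -29.0 kcal/mol, 35%; 90 steps of the kind a retro-Diels-Alder loss of an alkyne from a 7-oxanorbornadiene to a furan: +11.2 kcal/mol, 60%. A next step of this step's class has 4 points to allow for around the class's median: eight of ten or more of its steps keep within that; less far the more downhill that next step is.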